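`CC[S+:8]([CH2:1][CH3:4])[CH-:5]c1c(F)c(F)c(F)c(F)c1F>>[CH2:4]=[CH2:1].CC[S:8][CH2:5]c1c(F)c(F)c(F)c(F)c1F`

`CC[S+:8]([CH2:1][CH3:4])[CH-:5]C(C)(C)C>>[CH2:4]=[CH2:1].CC[S:8][CH2:5]C(C)(C)C`

The pair shown is made of two reactions of a single class: each time, from left to right as drawn, an alpha',beta elimination of a free sulfonium ylide over five centres, the ylide carbon taking the beta hydrogen, giving an alkene and a sulfide.

The single change between the two structures is the group on C5: the pentafluorophenyl member carries there a six-membered ring with five fluorine atoms, joined through a ring carbon, and the tert-butyl member carries a quaternary carbon with three methyl groups. On the left-hand side of each reaction stands one molecule, the ylide. Its S8 bears a formal positive charge and three carbon substituents: an unlabelled ethyl group, the ethyl group made of C1 and C4, with H4 on C4, and C5. This C5 bears the formal negative charge, one hydrogen and the varied group. On the right-hand side stand two neutral molecules: ethene, made of C4 and C1, and the sulfide, in which S8 is bonded to the unlabelled ethyl group and to C5. In both members, H4-C5 forms, giving C5 a second hydrogen. Two bonds break, H4-C4 and C1-S8, and C4-C1 rises to a double bond. The varied group stands directly on C5, an atom whose bonds change, on both sides of each reaction. On the left-hand side it is two bonds from S8, and on the right-hand side it is two bonds from H4. There it belongs to the sulfide, and C1 and C4 belong to the separate ethene.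

One definition serves both members: right-hand side less left-hand side, taken between the separate, relaxed molecules of the two sides; lower means more negative or less positive, and a lower member is named only where the two differ by more than 1.0 kcal/mol; the same structures, those optimised in the gas phase, are used in both media; the reaction energies compared are electronic ones, from the single level B3LYP-D3(BJ)/def2-SVP.

In the gas phase the pentafluorophenyl member shows a reaction energy of -18.5 kcal/mol, the tert-butyl member one of -29.6 kcal/mol: a difference of 11.1 kcal/mol, and the tert-butyl member lies lower.

The reaction energies in a conductor-like polarizable continuum model of acetonitrile are -16.4 kcal/mol (the pentafluorophenyl member) and -30.0 kcal/mol (the tert-butyl member); the difference comes to 13.6 kcal/mol, and the lower value belongs to the tert-butyl member.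

Run the tert-butyl member's reaction forwards and the pentafluorophenyl member's backwards, on paper: the energy of that exchange is the tert-butyl member's reaction energy less the pentafluorophenyl member's.

The pentafluorophenyl member's reaction energy shifts by +2.1 kcal/mol between the gas phase and the conductor-like model of acetonitrile; the tert-butyl member's shifts by -0.4 kcal/mol; with its sign, the difference is -11.1 kcal/mol before and -13.6 kcal/mol after the change, 2.5 kcal/mol apart.

The count for this class covers 45 pairs built from 38 reactions: a pair's difference changes by a median of 0.5 kcal/mol, against 0.8 kcal/mol for a reaction energy alone, both as sizes; in eight pairs out of ten the change is 1.0 kcal/mol or less; of 33 pairs with a lower member in the gas phase, that member is still the lower in the conductor-like model of acetonitrile in 32, the other one in none, and the call is too close in 1; the pairs counted for the class include this pair.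

If a further pair from the class is to be judged, the difference in the gas phase is kept as the estimate in the conductor-like model of acetonitrile, with 1.0 kcal/mol either way covering eight cases out of ten; the ranking is kept in 32 of 33 ranked pairs; for a single reaction energy the median shift is 0.8 kcal/mol: above a difference's 0.5 kcal/mol, yet under twice that; what is measured is the change of medium, not the error of the continuum model.

This pair: a change of 2.5 kcal/mol in the difference, outside the 1.0 kcal/mol that covers eight pairs in ten; the ranking is the same both times: the tert-butyl member lies lower in the gas phase and in the conductor-like model of acetonitrile.

How often such an estimate holds was counted on some computed cases of the class; for further cases it may hold less often.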